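When people quote "the barrier" for this rearrangement, which number do they mean?

Start with the bonds in `C/[N:7]=[C:8](\C)[O:3][c:5]1ccc(OC(F)(F)F)cc1>>C[N:7]([C:8](C)=[O:3])[c:5]1ccc(OC(F)(F)F)cc1`: C5-N7 forms and C5-O3 breaks. The ring carbon C5 leaves oxygen O3 and ends up on nitrogen N7, so the aryl group migrates from oxygen to nitrogen. In the same step, O3-C8 rises to a double bond and C8-N7 drops to a single bond. As drawn, from left to right, this step is a Chapman rearrangement.

Three questions stand open, and we take them in turn. How high is the saddle point between these two structures? What happens to that height when the kind of energy changes? From which point is it counted?

We need a convention first: the level is ωB97M-V/def2-TZVP//B3LYP-D3(BJ)/def2-SVP in the gas phase and the energies are given in electronic energy, unless something else is named; a barrier is counted from the reactant at its lowest located minimum. On that footing the calculation gives the step a barrier in electronic energy above the reactant at its lowest located minimum at ωB97M-V/def2-TZVP//B3LYP-D3(BJ)/def2-SVP in the gas phase that comes to 40.0 kcal/mol.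

Now go through the kinds of energy, one at a time, starting from that bare electronic figure. Zero-point energy comes in next, and the step then has a barrier in electronic energy with zero-point energy above the reactant at its lowest located minimum at ωB97M-V/def2-TZVP//B3LYP-D3(BJ)/def2-SVP in the gas phase that comes to 38.5 kcal/mol. As a shift, going from electronic energy to electronic energy with zero-point energy at B3LYP-D3(BJ)/def2-SVP in the gas phase lowers the barrier, counted from the reactant at its lowest located minimum, by 1.5 kcal/mol. The enthalpy of activation is the difference in enthalpy between the transition state and the reactant. For enthalpy, the calculated value is a barrier in enthalpy above the reactant at its lowest located minimum at ωB97M-V/def2-TZVP//B3LYP-D3(BJ)/def2-SVP in the gas phase that comes to 38.4 kcal/mol. With free energy in the harmonic treatment, we arrive at a barrier in free energy (harmonic, 1 atm) above the reactant at its lowest located minimum at ωB97M-V/def2-TZVP//B3LYP-D3(BJ)/def2-SVP in the gas phase that comes to 39.3 kcal/mol. Seen as a shift, going from electronic energy to free energy (harmonic, 1 atm) at B3LYP-D3(BJ)/def2-SVP in the gas phase moves the barrier, counted from the reactant at its lowest located minimum, by 0.7 kcal/mol, which counts as about the same. The treatment of low modes is the next choice; after Grimme, the calculation places a barrier in free energy (low modes after Grimme, 1 atm) above the reactant at its lowest located minimum at ωB97M-V/def2-TZVP//B3LYP-D3(BJ)/def2-SVP in the gas phase that comes to 38.9 kcal/mol. The standard state is the last choice. In the harmonic treatment, the step then shows a barrier in free energy (harmonic, 1 M) above the reactant at its lowest located minimum at ωB97M-V/def2-TZVP//B3LYP-D3(BJ)/def2-SVP in the gas phase that comes to 39.3 kcal/mol. With low modes after Grimme, it shows a barrier in free energy (low modes after Grimme, 1 M) above the reactant at its lowest located minimum at ωB97M-V/def2-TZVP//B3LYP-D3(BJ)/def2-SVP in the gas phase that comes to 38.9 kcal/mol.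

Then where does the count begin? All of these barriers start from the zero named at the outset. The minimum at the reactant end of the path is a starting point of its own, and from there the calculation finds a barrier in electronic energy above the minimum at the reactant end of the path at ωB97M-V/def2-TZVP//B3LYP-D3(BJ)/def2-SVP in the gas phase that comes to 40.0 kcal/mol.

Where does the step lead? The path ends with a reaction energy of -17.7 kcal/mol in electronic energy between the minima at the two ends of the path at ωB97M-V/def2-TZVP//B3LYP-D3(BJ)/def2-SVP in the gas phase. The step also has a reaction energy of -18.9 kcal/mol in electronic energy between the minima at the two ends of the path at B3LYP-D3(BJ)/def2-SVP in the gas phase.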